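The forecaster could see the structures and the bonds that change, along with the level, the medium and the question asked, and it could see no number of the calculation. The step it faced is `c1coc(-[c:6]2[cH:9]cc[c:2]([O:3][CH2:8][CH:1]=[CH2:7])[cH:11]2)n1>>C1=C[CH:9]=[C:6](c2ncco2)[C@H:11]([CH2:7][CH:1]=[CH2:8])[C:2]1=[O:3]`. As drawn, from left to right, this step is a Claisen-type [3,3]-sigmatropic rearrangement of an allyl vinyl or allyl aryl ether, sulfide or amine.

What can be read off the drawing? The ring carbon C2 carries O3, and O3 carries the allyl chain C8, C1, C7, with the double bond between C1 and C7. Next to C2 in the ring stands C11, and next to C11 stands C6, which carries the oxazole ring. C11-C7 forms and O3-C8 breaks. C2-O3 rises to a double bond and C8-C1 rises to a double bond, while C1-C7 drops to a single bond. In the product C11 bears a hydrogen and the allyl chain, and the six-membered ring holds a ketone at C2.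

How high should the climb be? The forecaster reasoned that the oxazole ring on C6 would stand in the way of C7 as it came up to C11. It reasoned that the same ring would make C11 a weaker nucleophile through mild electron withdrawal. It expected a barrier above that of the same ether without the oxazole ring.

What should the saddle point look like? The forecaster reasoned that the six-membered ring would give up its aromatic sextet in this step. It expected O3-C8 to be strongly stretched at the saddle point, with C11-C7 still long. It judged the position central, with both bonds clearly under way.

What stationary point does the calculation reach? The optimised saddle point has a single imaginary frequency of 389i cm-1, and the path has a single stage. At the saddle point six atoms form a ring, and they lie in a chair.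

How long is the new bond? Computed values are C11-C7 at 1.57 Å at the product end of the path and C11-C7 at 2.18 Å at the transition state. The forecast of 2.25 Å for C11-C7 proved 0.07 Å too long, which counts as a hit.

And the breaking bond? The optimised structures have O3-C8 at 1.42 Å at the reactant end of the path and O3-C8 at 2.09 Å at the transition state. The forecast of 1.95 Å for O3-C8 proved 0.14 Å too short, which counts as a hit.

How far have the bonds changed? Bond orders are Wiberg bond orders in the IAO basis and charges are IAO charges, at B3LYP-D3(BJ)/def2-SVP. The two bonds that form and break stand at C11-C7 with a bond order of 0.37 at the transition state and O3-C8 with a bond order of 0.31. The ring of six atoms also holds C2-O3 with a bond order of 1.43, C8-C1 with a bond order of 1.50 and C1-C7 with a bond order of 1.43. C11-C7 has covered 40% of the way to its product bond order, and O3-C8 has covered 67% of the way to its product bond order. On average the two forming and breaking bonds stand at 54% of their change in bond order. The blind forecast that the transition state would be central holds: this is a central transition state.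

What happens to the charge at the two ends of the breaking bond? Computed charges are -0.33 e on O3 at the reactant end of the path and -0.44 e on O3 at the transition state. On the carbon side the values are -0.04 e on C8 at the reactant end of the path and -0.14 e on C8 at the transition state.

Where do the two ends of the path lie, and how high is the saddle point between them? What follows is electronic energy at ωB97M-V/def2-TZVP on geometries from B3LYP-D3(BJ)/def2-SVP in the gas phase, with each barrier counted from the minimum at the reactant end of the path, wherever nothing else is named. The step carries a reaction energy of 8.8 kcal/mol at ωB97M-V/def2-TZVP//B3LYP-D3(BJ)/def2-SVP in the gas phase, in electronic energy, between the minima at the two ends of the path.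

Two continuum media stand beside the gas phase. The barrier, counted from the reactant at its lowest located minimum, falls by 1.3 kcal/mol on the way from the gas phase into a conductor-like polarizable continuum model of acetonitrile, at B3LYP-D3(BJ)/def2-SVP, in electronic energy. In the second medium, the barrier, counted from the reactant at its lowest located minimum, moves by 0.7 kcal/mol on the way from the gas phase into a conductor-like polarizable continuum model of toluene, at B3LYP-D3(BJ)/def2-SVP, in electronic energy: the two values count as about the same.

For the height of the saddle point itself, the barrier in electronic energy above the minimum at the reactant end of the path in the gas phase, always with the saddle point and the minima on both sides as optimised at B3LYP-D3(BJ)/def2-SVP, comes to 31.6 kcal/mol at B3LYP-D3(BJ)/def2-SVP, 34.2 kcal/mol at B3LYP/6-31G(d), 38.9 kcal/mol at M06-2X/6-31G(d), 39.4 kcal/mol at ωB97X-D/def2-SVP and 37.7 kcal/mol at ωB97M-V/def2-TZVP. The blind forecast of 33.0 kcal/mol for the barrier in electronic energy above the minimum at the reactant end of the path at ωB97M-V/def2-TZVP//B3LYP-D3(BJ)/def2-SVP in the gas phase proved 4.7 kcal/mol too low.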